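`CO[Si](OC)(OC)[C:1](=[CH2:3])[CH2:7][Se@@:5](C)=[O:2]`

A: Start with what the drawing shows. C1 carries the trimethoxysilyl group, so three methoxy groups sit on the silicon next to the reacting carbons. C1 is joined to the methylene C3 by a double bond and to the methylene C7 by a single bond. C7 carries Se5, and Se5 bears a methyl group and the oxygen O2, drawn with a double bond.

B: And the other side of the arrow?

A: Here is the whole step: `CO[Si](OC)(OC)[C:1](=[CH2:3])[CH2:7][Se@@:5](C)=[O:2]>>CO[Si](OC)(OC)[C:1]([CH2:3][O:2][Se:5]C)=[CH2:7]` On the right, C3 bears O2, O2 is bonded to Se5, and Se5 keeps its methyl group. C7 is now a terminal methylene on C1, and the silyl group stays on C1.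

B: What kind of step is that?

A: The step drawn here, read from left to right, is a [2,3]-sigmatropic rearrangement of an allylic sulfoxide or selenoxide (the Mislow-Evans type).

B: Which bonds change in the drawing?

A: C3-O2 forms and C7-Se5 breaks. C1-C7 rises to a double bond, C3-C1 drops to a single bond, and Se5-O2 drops to a single bond.

B: So O2 stays on Se5?

A: It is bonded to Se5 on both sides of the arrow, and the selenium ends up with O2 and its methyl carbon as neighbours. At the transition state the reacting atoms form a ring of five atoms: C3, C1, C7, Se5 and O2.

B: Then let us follow the path. What are the terms?

A: Here, energies are given in electronic energy at B3LYP-D3(BJ)/def2-SVP in the gas phase, unless something else is named, and a barrier is counted from the minimum at the reactant end of the path. For the bonds, the bond orders are of Wiberg's kind, in the IAO basis.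

B: Where do C3-O2 and C7-Se5 stand at a point on the climb?

A: Once 26% of the stretch of the path in which the bonds change lies behind, the electronic energy at B3LYP-D3(BJ)/def2-SVP in the gas phase has come to 7.4 kcal/mol above the minimum at the reactant end of the path; C3-O2 measures 2.43 Å (bond order 0.13), C7-Se5 measures 2.22 Å (0.67).

B: Where does the transition state lie?

A: 49% of the stretch of the path in which the bonds change lies before the transition state.

B: How high is the barrier?

A: The calculation gives an 11.3 kcal/mol barrier above the minimum at the reactant end of the path, in electronic energy at B3LYP-D3(BJ)/def2-SVP in the gas phase. Beside that stands a 17.0 kcal/mol barrier above the minimum at the reactant end of the path, in electronic energy at ωB97M-V/def2-TZVP//B3LYP-D3(BJ)/def2-SVP in the gas phase.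

B: Is the transition state early, central or late?

A: Early or late is judged here by the bond orders: on average the two forming and breaking bonds have come 41% of their way at the transition state (early under 40%, late over 60%), which makes it central; the place on the way, in per cent of the stretch, is a second measure. The path has a single stage.

B: What do C3-O2 and C7-Se5 look like on the other side of the transition state?

A: Once 99% of the stretch of the path in which the bonds change lies behind, the electronic energy at B3LYP-D3(BJ)/def2-SVP in the gas phase has come to 5.7 kcal/mol below the minimum at the reactant end of the path; C3-O2 measures 1.46 Å (bond order 0.91), C7-Se5 measures 2.98 Å (0.05). At 99% of that stretch the path is not yet at its end: the energy there lies 9.8 kcal/mol above the minimum at the product end of the path. The step has a reaction energy of -15.5 kcal/mol between the minima at the two ends of the path, in electronic energy at B3LYP-D3(BJ)/def2-SVP in the gas phase.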